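Let us put the two partners on the board and read them as drawn. One is `[H]/[N:1]=[C:8](O)/[CH:6]=[CH:4]/N`. N1 is an imine nitrogen that carries one hydrogen and is doubly bonded to C8. C8 also bears a hydroxyl group and is singly bonded to C6. C6 is doubly bonded to C4, and C4 bears an amino group. The other partner is ethene, `C=[CH2:9]`, where C9 holds the hydrogen H9 that we follow. The product is `C=[CH:9][CH:4](N)/[CH:6]=[C:8](/O)[NH2:1]`.

What has to change? C4-C9 forms, so the vinyl group ends up on the carbon that bears the amino group. N1-H9 forms, and C9-H9 breaks, so H9 moves from carbon to nitrogen. Inside the chain, C8-N1 drops to a single bond, C8-C6 rises to a double bond, and C4-C6 drops to a single bond. At the transition state the reacting atoms N1, C8, C6, C4, C9 and H9 form a ring of six atoms.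

That leaves us with questions. Where do the atoms stand at the reactant end of the path? How high is the barrier, and where on the path does the top lie? Does H9 leave C9 and reach N1 in one motion, or one after the other?

We need conventions. For the energies, what follows is electronic energy at B3LYP-D3(BJ)/def2-SVP in the gas phase wherever nothing else is named, with each barrier counted from the complex of the two partners. For the bonding, bond orders are Wiberg bond orders in the IAO basis and charges are IAO charges.

We begin at the reactant end and look at three distances: from C4 to C9, from N1 to H9, and from C9 to H9. In the calculation, at 3% of the stretch of the path in which the bonds change the electronic energy at B3LYP-D3(BJ)/def2-SVP in the gas phase is 9.7 kcal/mol above the complex of the two partners, with C4-C9 at 2.62 Å (bond order 0.03), N1-H9 at 1.81 Å (0.08), C9-H9 at 1.09 Å (0.86).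

Next we go to the top. As for its place, the transition state lies at 50% of the stretch of the path in which the bonds change. The climb comes out as a 39.6 kcal/mol barrier in electronic energy above the complex of the two partners at B3LYP-D3(BJ)/def2-SVP in the gas phase. A second level on the same geometry gives a 45.3 kcal/mol barrier in electronic energy above the complex of the two partners at ωB97M-V/def2-TZVP//B3LYP-D3(BJ)/def2-SVP in the gas phase.

What does the ring look like up there? We look at the same three contacts, and the computed path says that at 50% of the stretch of the path in which the bonds change the electronic energy at B3LYP-D3(BJ)/def2-SVP in the gas phase is 39.6 kcal/mol above the complex of the two partners, with C4-C9 at 2.22 Å (bond order 0.35), N1-H9 at 1.20 Å (0.55), C9-H9 at 1.49 Å (0.35).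

Now the hydrogen. It has one bond to give up and one to make, and the question is how these two are timed. The bond orders answer it: along the path C9-H9 and N1-H9 change together.

Finally we walk to the product end and check whether the vinyl group sits on C4 and the former H9 on N1. There, at 98% of the stretch of the path in which the bonds change the electronic energy at B3LYP-D3(BJ)/def2-SVP in the gas phase is 10.6 kcal/mol above the complex of the two partners, with C4-C9 at 1.72 Å (bond order 0.89), N1-H9 at 1.01 Å (0.86), C9-H9 at 1.98 Å (0.04).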